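The forecaster pictured two hydrogens moving at once in `[CH3:1][OH:3].C/[N:5]=[CH:7]/c1ccccc1Cl>>[CH2:1]=[O:3].C[NH:5][CH2:7]c1ccccc1Cl`. As drawn, from left to right, this step is an uncatalysed transfer of two hydrogens from an alcohol to an imine. Partner A is `[CH3:1][OH:3]`, which bears C1, O3, H1 and H3, and partner B is `C/[N:5]=[CH:7]/c1ccccc1Cl`, which bears N5 and C7. In partner A, O3 holds H3 and C1 holds H1, and two further hydrogens stay on C1. In partner B, N5 carries a methyl group and is double-bonded to C7, and C7 carries a benzene ring with a chlorine beside its point of attachment. As drawn, H1-C1 and O3-H3 break, H1-C7 and H3-N5 form, C1-O3 rises to a double bond and C7-N5 drops to a single bond. C1 and O3 end up in the carbonyl compound `C=O`, and N5 and C7 end up in the amine `CNCc1ccccc1Cl`.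

The forecaster reasoned that no metal and no acid would assist the transfer. It thought that partner A would be a poor source of hydride, since the forming carbonyl at C1 would gain little stabilization. The forecaster argued that the departing proton would give the only help, by pushing electron density toward C1. It expected charge separation to build in a neutral array in the gas phase. The forecaster inferred a figure for the barrier from these points. The forecaster judged that oxidising partner A would cost about what reducing partner B would return. The transition state should therefore sit near the middle of the hydride transfer. H1 should lie roughly midway between C1 and C7, and the proton transfer should stand about halfway as well. The forecaster reasoned that both distances to H1 should be stretched beyond a normal carbon-hydrogen bond. It concluded that the transition state would be central.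

For the energies, the level is ωB97M-V/def2-TZVP//B3LYP-D3(BJ)/def2-SVP in the gas phase and the energies are given in electronic energy, unless something else is named; a barrier is counted from the complex of the two partners. With the saddle point and the minima on both sides kept as optimised at B3LYP-D3(BJ)/def2-SVP, the barrier in electronic energy above the complex of the two partners in the gas phase comes to 33.5 kcal/mol at B3LYP-D3(BJ)/def2-SVP, 34.7 kcal/mol at B3LYP-D3(BJ)/6-31G(d), 36.6 kcal/mol at ωB97X-D/6-311+G(d,p), 36.4 kcal/mol at ωB97X-D/def2-SVP and 38.2 kcal/mol at ωB97M-V/def2-TZVP. The blind forecast of 40.0 kcal/mol for the barrier in electronic energy above the complex of the two partners at ωB97M-V/def2-TZVP//B3LYP-D3(BJ)/def2-SVP in the gas phase was 1.8 kcal/mol too high, which counts as a hit. The step carries a 4.3 kcal/mol reaction energy in electronic energy between the minima at the two ends of the path at ωB97M-V/def2-TZVP//B3LYP-D3(BJ)/def2-SVP in the gas phase.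

Frontier orbitals come next: the gap from the HOMO of partner A to the LUMO of partner B at B3LYP-D3(BJ)/def2-SVP, 5.7 eV, is smaller than the gap from the HOMO of partner B to the LUMO of partner A at B3LYP-D3(BJ)/def2-SVP, 8.2 eV. On the way to the saddle point, the electronic distortion energy of partner A at B3LYP-D3(BJ)/def2-SVP in the gas phase, 73.0 kcal/mol, is larger than that of partner B, 10.3 kcal/mol. Set against this stands an electronic interaction energy of -63.6 kcal/mol between the two distorted partners at the transition state at B3LYP-D3(BJ)/def2-SVP in the gas phase.

The saddle point on this path has a single imaginary frequency of 938i cm-1. The bond that H1 leaves shows an H1-C1 distance of 1.11 Å at the reactant end of the path and an H1-C1 distance of 1.29 Å at the transition state. The forecast of 1.38 Å for H1-C1 was 0.09 Å too long, which counts as a hit. The bond that H1 makes to C7 stands at an H1-C7 distance of 1.52 Å, with an H1-C7 distance of 1.11 Å at the product end of the path. The blind forecast of 1.40 Å for H1-C7 at the transition state was 0.12 Å too short. The saddle point holds H3 at an O3-H3 distance of 1.44 Å and an H3-N5 distance of 1.11 Å.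

How far have the bonds come? The bond orders are of Wiberg's kind, in the IAO basis and the charges are IAO charges, at B3LYP-D3(BJ)/def2-SVP. In the calculation, the bond order of O3-H3 at the transition state, 0.24, is smaller than that of H1-C1, 0.58, and the bond order of H3-N5 at the transition state, 0.65, is larger than that of H1-C7, 0.33. Between the heavy atoms the saddle point shows C1-O3 with a bond order of 1.35 at the transition state and C7-N5 with a bond order of 1.36. H1-C1 has made 40% of its change in bond order, and H1-C7 has made 36% of its change in bond order. O3-H3 has made 71% of its change in bond order, and H3-N5 has made 70% of its change in bond order. The proton transfer is thus further along than the forecaster's guess of about halfway. Along the path the bonds change in one stage. Along the path O3-H3 changes before H1-C1. The four forming and breaking bonds have made 54% of their change in bond order on average at the transition state, and the structure has a synchronicity of 0.80 at the transition state. The blind forecast that the transition state would be central holds: the transition state is central.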